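`C[Si](C)(C)O[C:6]1=[CH:7][CH:2]=[CH:8][C@@H:1]1[SiH3:9]>>C[Si](C)(C)O[C:6]1([SiH3:9])[CH:7]=[CH:2][CH:8]=[CH:1]1`

`F[C:6]1=[CH:7][CH:2]=[CH:8][C@H:1]1[SiH3:9]>>F[C:6]1([SiH3:9])[CH:7]=[CH:2][CH:8]=[CH:1]1`

The two reactions shown share their class: either one, taken from left to right as drawn, is a [1,5]-sigmatropic shift of a silyl group around a cyclopentadiene ring.

A single group separates the two structures: on C6, the trimethylsiloxy member has a trimethylsiloxy group, bonded through its oxygen, and the fluoro member has a fluorine atom. The left-hand side of each reaction is a cyclopentadiene ring, drawn with double bonds at C6-C7 and C2-C8. Its saturated carbon, C1, stands next to C6 and bears the silyl group, whose silicon atom is Si9. The right-hand side is again a cyclopentadiene ring, now with C6 as its saturated carbon, bearing both Si9 and the varied group. The right-hand side has the new bond Si9-C6, and Si9-C1 is lost. Within the ring, C1-C8 and C7-C2 each rise to a double bond, and C6-C7 and C2-C8 each drop to a single bond. The varied group sits on C6, an atom whose bonds change, on both sides: on the left-hand side it is next to C1, the carbon that holds Si9, and on the right-hand side it shares C6 with Si9.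

Lower means more negative or less positive, and a lower member is named only where the two differ by more than 1.0 kcal/mol; neither the kind of energy nor the level changes: each number is an electronic reaction energy at B3LYP-D3(BJ)/def2-SVP; for both members the reaction energy is taken between the reactant and the product, each at its lowest located minimum, right-hand side less left-hand side; structures are not part of the comparison: reactants and products are the gas-phase ones in both media.

In the gas phase, 10.4 kcal/mol is computed as the reaction energy of the trimethylsiloxy member, 9.3 kcal/mol as that of the fluoro member; the fluoro member's reaction energy is the lower of the two, by 1.1 kcal/mol.

The reaction energies in a conductor-like polarizable continuum model of acetonitrile are 11.1 kcal/mol (the trimethylsiloxy member) and 9.1 kcal/mol (the fluoro member); the fluoro member's reaction energy is the lower of the two, by 2.0 kcal/mol.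

On paper, the fluoro member's reaction forwards and the trimethylsiloxy member's backwards add up to an exchange, whose energy is the fluoro member's reaction energy less the trimethylsiloxy member's.

The trimethylsiloxy member's reaction energy shifts by +0.7 kcal/mol between the gas phase and the conductor-like model of acetonitrile; the fluoro member's shifts by -0.2 kcal/mol; the difference was -1.1 kcal/mol and becomes -2.0 kcal/mol: a change of 0.9 kcal/mol.

For 127 pairs from 106 reactions of the class, the median sizes are 0.2 kcal/mol for the shift of a reaction energy and 0.4 kcal/mol for the change of a difference; in eight pairs out of ten the change stays at 0.6 kcal/mol or less; ranking is possible in the gas phase for 108 pairs: in the conductor-like model of acetonitrile the ranking comes out the same in 104, opposite in none, too close to call in 4; this pair was itself counted.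

Given a further pair from this class, no correction is applied: the difference in the gas phase is taken over in the conductor-like model of acetonitrile, and eight times out of ten that misses by 0.6 kcal/mol or less; of the 108 ranked pairs the ranking survives in 104; in this class one reaction energy alone shifts no more than a difference changes: 0.2 kcal/mol against 0.4 kcal/mol in the median; agreement between the two settings is counted; the accuracy of the continuum model is a separate matter.

This pair: a change of 0.9 kcal/mol in the difference, outside the 0.6 kcal/mol that covers eight pairs in ten; the ranking is the same both times: the fluoro member lies lower in the gas phase and in the conductor-like model of acetonitrile.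

How often such an estimate holds was counted on some computed cases of the class; for further cases it may hold less often.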